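`C=[C:2]([O:4]O)[NH:8][C:1](=O)O`

Look at what sits on C2 as drawn. It carries a methylene end through a carbon-carbon double bond, a peroxide group through O4, and the nitrogen N8. That nitrogen bears one hydrogen and links C2 to C1. C1 is a carbonyl carbon with a hydroxyl group on it. O4 is the inner oxygen of the peroxide, and the outer oxygen carries a hydrogen.

The reaction as drawn is `C=[C:2]([O:4]O)[NH:8][C:1](=O)O>>O=[C:1](O)[O:4]O.C=[C:2]=[NH:8]`.

Read the two sides against each other and the bookkeeping is plain. C1-O4 forms. N8-C1 breaks and C2-O4 breaks. N8-C2 rises to a double bond. O4 leaves C2 with its outer oxygen still attached and ends up on C1, so the carbonyl unit and the peroxide leave as one molecule. What stays behind is the methylene end, C2 and N8, with two double bonds in a row. At the transition state the reacting atoms C1, O4, C2 and N8 form a ring of four atoms.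

The forecaster reasoned that O4 would add to C1 first. It argued that the lone pairs on O4 would do the attacking, and that the short chain through N8 and C2 would hold O4 close to C1. The forecaster thought the carbonyl group would accept electron density and the hydroxyl on C1 would help that carbon turn tetrahedral. Only once C1-O4 had formed would the nitrogen lone pair push into C2, expelling O4 and opening N8-C1. The forecaster expected C1-O4 to change before C2-O4. It expected two stages along the path, an addition-like portion and then a fragmentation portion. The forecaster reasoned that the awkward approach across the small ring would cost energy, and that breaking an amide-type nitrogen-carbon bond would cost energy too. The forecaster expected the transition state to sit roughly midway along the path.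

Now the path itself. Unless something else is named, an energy here is an electronic energy at B3LYP-D3(BJ)/def2-SVP in the gas phase, and a barrier is counted from the minimum at the reactant end of the path. For reading the bonds, the bond orders are of Wiberg's kind, in the IAO basis. Three distances carry the story from here: O4 to C1, N8 to C1 and O4 to C2.

Where does O4 stand against C1 at the opening of the stretch, and what do N8-C1 and C2-O4 look like there? At 1% of the stretch of the path in which the bonds change the electronic energy at B3LYP-D3(BJ)/def2-SVP in the gas phase is 12.7 kcal/mol above the minimum at the reactant end of the path, with C1-O4 at 2.53 Å (bond order 0.01), N8-C1 at 1.41 Å (1.05), C2-O4 at 1.38 Å (1.00).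

Where is the top of the climb, and how high is it? The transition state lies at 71% of the stretch of the path in which the bonds change. The climb comes out as a barrier of 67.0 kcal/mol in electronic energy above the minimum at the reactant end of the path at B3LYP-D3(BJ)/def2-SVP in the gas phase. Beside it stands a barrier of 65.8 kcal/mol in electronic energy above the minimum at the reactant end of the path at ωB97M-V/def2-TZVP//B3LYP-D3(BJ)/def2-SVP in the gas phase. On the height, the blind forecast of 40.0 kcal/mol for the barrier in electronic energy above the minimum at the reactant end of the path at B3LYP-D3(BJ)/def2-SVP in the gas phase came out 27.0 kcal/mol too low. Concerning position, the blind forecast that the transition state would be central does not hold: judged by how far the bond changes have come, the transition state is late.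

How far along is each bond, then, and in what manner do they move? C1-O4 reaches half of its change at 68% of the stretch of the path in which the bonds change, N8-C1 reaches half of its change at 69% of that stretch, and C2-O4 reaches half of its change at 62% of that stretch. At the top of the climb, C1-O4 and N8-C1 are about equally far along at the transition state, and C2-O4 is further along than C1-O4 at the transition state. The blind forecast that the path would run in two stages does not hold: along the path the bonds change in one stage. As for the sequence of the two carbon-oxygen bonds, the forecast that C1-O4 would change before C2-O4 along the path has the numbers leaning against it: they put C2-O4 ahead, though not by enough on every measure for a firm call.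

Past the top, the same three distances are the thing to check again. At 75% of the stretch of the path in which the bonds change the electronic energy at B3LYP-D3(BJ)/def2-SVP in the gas phase is 66.0 kcal/mol above the minimum at the reactant end of the path, with C1-O4 at 1.61 Å (bond order 0.65), N8-C1 at 1.81 Å (0.43), C2-O4 at 2.04 Å (0.21). The point at 75% of that stretch is not the path's end: its energy stands 51.8 kcal/mol above the minimum at the product end of the path. The step carries a 14.2 kcal/mol reaction energy in electronic energy between the minima at the two ends of the path at B3LYP-D3(BJ)/def2-SVP in the gas phase.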